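How does this chlorinated nitrile oxide join this alkyne, and how high is the barrier?

Start with the ring in which the bonds change: at the saddle point of the reaction `Cl[C:6]#[N+:1][O-:7].COC(=O)[C:8]#[C:9]C(F)(F)F>>COC(=O)[c:8]1[o:7][n:1][c:6](Cl)[c:9]1C(F)(F)F`, the reacting atoms C6, N1, O7, C8 and C9 form a ring of five atoms. Now take the partners one at a time. In `[O-:7][N+:1]#[C:6]Cl` a chlorine atom stands on C6, C6 is joined to N1 by a triple bond, and N1 is joined to O7 by a single bond. N1 carries a formal positive charge and O7 a formal negative one, and the chain of three atoms has C6 and O7 as its two ends. In `COC(=O)[C:8]#[C:9]C(F)(F)F` C8 and C9 share a triple bond. C8 carries the methyl ester group and C9 carries the trifluoromethyl group. Three atoms from the one partner and two from the other make up the ring at the saddle point.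

Now read the product, `COC(=O)[c:8]1[o:7][n:1][c:6](Cl)[c:9]1C(F)(F)F`. O7 is bonded to C8, the carbon with the ester group, and C6 is bonded to C9, the carbon with the trifluoromethyl group. So each end of the chain meets one carbon of the alkyne: C6-C9 forms and O7-C8 forms, and these two new bonds arise in the same step. Three further bonds stay in place and change their order. C6-N1 and C9-C8 start as triple bonds, N1-O7 starts as a single bond between two charged atoms, and all three end as bonds of a five-membered ring. The drawn product bears no formal charges. Chlorine stays on C6, the ester group on C8 and the trifluoromethyl group on C9, and every atom of the two partners ends up in the product, an isoxazole. That leaves the question of how high the barrier stands.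

No structure was relaxed in a solvent: each number there rests on single points at the gas-phase geometries and is set against the gas phase; energies are electronic, at B3LYP-D3(BJ)/def2-SVP, the barrier counted from the complex of the two partners; 0.5 kcal/mol or less counts as about the same. For the closure of C6-C9 and O7-C8, the calculation gives a barrier of 9.5 kcal/mol in the gas phase. With the conductor-like model, acetonitrile raises the barrier by 0.5 kcal/mol; toluene raises it by 0.3 kcal/mol: both count as about the same as in the gas phase. With SMD, acetonitrile raises the barrier by 0.6 kcal/mol; toluene raises it by 0.4 kcal/mol: the second counts as about the same as in the gas phase. For each solvent the two continuum models, the conductor-like one and SMD, give barriers within 0.5 kcal/mol of each other. Charges are IAO charges. The labelled atoms are, as drawn, C6, N1 and O7 of the nitrile oxide and C8 and C9 of the alkyne; C6-C9 and O7-C8 form at them, and N1-O7, C6-N1 and C9-C8 change their order. The labelled atoms bear 0.17 e less charge, whatever its sign, at the transition state than at the reactant end of the path. In every 100 steps computed alike whose labelled atoms bear over 0.10 e less charge, signs aside, at the transition state, acetonitrile in the conductor-like model lowers the barrier in 31, raises it in 33 and leaves it about the same in 36: this step belongs to the 36 with about the same barrier; in SMD acetonitrile raises this step's barrier.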